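How high is the barrier of this step, and which of its many numbers deserves the name?

Look first at the groups around the reacting atoms in `N#Cc1ccc([N:4]=[N+:3]=[N-:9])cc1.C[C:6](C)=[CH:2][N+](=O)[O-]>>C[C:6]1(C)[N:9]=[N:3][N:4](c2ccc(C#N)cc2)[C@@H:2]1[N+](=O)[O-]`. In the azide, N4 carries the aryl ring with its cyano group, while N9 is the bare end of the nitrogen chain. In the alkene, C2 carries the nitro group and one hydrogen, and its neighbour C6 carries two methyl groups. N4-C2 forms, N9-C6 forms, C2-C6 drops to a single bond, and N4-N3 drops to a single bond. The product holds a ring of five atoms.

The step drawn here, read from left to right, is a 1,3-dipolar cycloaddition of an azide to an alkene.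

From these structures the forecaster reasoned that the azide would have to bend and pay for it. It expected the nitro group to lower that cost noticeably. It also expected the two methyl groups on C6 to add a little of the cost back. The forecaster reasoned that two pi bonds would be traded for two new sigma bonds. It expected the step to run downhill on that trade, and it assumed that the ring would keep a nitrogen-nitrogen double bond.

Now we need a reference point. To fix our terms, energies are given in electronic energy at ωB97M-V/def2-TZVP//B3LYP-D3(BJ)/def2-SVP in the gas phase and a barrier is counted from the separated molecules, unless something else is named. On that footing, the saddle point stands at a barrier of 20.6 kcal/mol at ωB97M-V/def2-TZVP//B3LYP-D3(BJ)/def2-SVP in the gas phase, in electronic energy, above the separated molecules.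

The blind forecast of 21.0 kcal/mol for the barrier in electronic energy above the separated molecules at ωB97M-V/def2-TZVP//B3LYP-D3(BJ)/def2-SVP in the gas phase was 0.4 kcal/mol too high, which counts as a hit.

Keep the saddle point and change the kind of energy. The first stop is a barrier of 21.5 kcal/mol at ωB97M-V/def2-TZVP//B3LYP-D3(BJ)/def2-SVP in the gas phase, in electronic energy with zero-point energy, above the separated molecules. Next comes a barrier of 21.0 kcal/mol at ωB97M-V/def2-TZVP//B3LYP-D3(BJ)/def2-SVP in the gas phase, in enthalpy, above the separated molecules. The step to free energy brings a barrier of 35.0 kcal/mol at ωB97M-V/def2-TZVP//B3LYP-D3(BJ)/def2-SVP in the gas phase, in free energy (harmonic, 1 atm), above the separated molecules.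

The treatment of low modes after Grimme gives each vibration an entropy between that of a harmonic oscillator and that of a free rotor, closer to the rotor the softer the vibration, while zero-point energy and enthalpy stay harmonic. With it, the saddle point stands at a barrier of 35.9 kcal/mol at ωB97M-V/def2-TZVP//B3LYP-D3(BJ)/def2-SVP in the gas phase, in free energy (low modes after Grimme, 1 atm), above the separated molecules.

The standard state is the last switch, and it leads to a barrier of 34.0 kcal/mol at ωB97M-V/def2-TZVP//B3LYP-D3(BJ)/def2-SVP in the gas phase, in free energy (low modes after Grimme, 1 M), above the separated molecules.

Now return to electronic energy, hold the geometries fixed and change the method. With the saddle point and the minima on both sides kept as optimised at B3LYP-D3(BJ)/def2-SVP, the barrier in electronic energy above the separated molecules in the gas phase comes to 14.5 kcal/mol at B3LYP-D3(BJ)/def2-SVP, 13.3 kcal/mol at B3LYP-D3(BJ)/6-31G(d), 19.2 kcal/mol at B3LYP-D3(BJ)/def2-TZVP, 18.9 kcal/mol at ωB97X-D/def2-SVP and 20.6 kcal/mol at ωB97M-V/def2-TZVP.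

A solvent closes this part: the barrier, counted from the separated molecules, rises by 2.6 kcal/mol on the way from the gas phase into a conductor-like polarizable continuum model of acetonitrile, at B3LYP-D3(BJ)/def2-SVP, in electronic energy.

Now for where the step leads. The path ends with a reaction energy of -27.8 kcal/mol at ωB97M-V/def2-TZVP//B3LYP-D3(BJ)/def2-SVP in the gas phase, in electronic energy, between the minima at the two ends of the path. The relaxed partners show a reaction energy of -33.6 kcal/mol at ωB97M-V/def2-TZVP//B3LYP-D3(BJ)/def2-SVP in the gas phase, in electronic energy, between the separate, relaxed molecules of the two sides.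

The blind forecast of -26.0 kcal/mol for the reaction energy in electronic energy between the separate, relaxed molecules of the two sides at ωB97M-V/def2-TZVP//B3LYP-D3(BJ)/def2-SVP in the gas phase was 7.6 kcal/mol too high.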